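What does it cost to carry a trifluorosilyl group from one end of a three-carbon chain to the other? The step as drawn is `F[Si:6](F)(F)[CH2:9]/[CH:1]=[CH:7]/C1CCCC1>>F[Si:6](F)(F)[C@H:7](C1CCCC1)[CH:1]=[CH2:9]`. As drawn, from left to right, this step is a 1,3-silyl shift of an allylsilane. In the reactant, Si6 carries three fluorine atoms and is bonded to the methylene carbon C9; C9 is joined to C1, and a double bond links C1 to C7, which bears the cyclopentyl ring and a hydrogen. In the product, Si6 stands on C7, which keeps the cyclopentyl ring, and the chain ends in a terminal methylene group at C9. Si6-C7 forms and Si6-C9 breaks. C9-C1 rises to a double bond and C1-C7 drops to a single bond. Three questions are open. How long are the two silicon-carbon bonds at the saddle point? How far has each bond changed there? What happens to the charges on the silicon and on the two carbons it moves between?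

The optimised saddle point has a single imaginary frequency of 375i cm-1 and lengths of 2.16 Å for Si6-C7 and 2.16 Å for Si6-C9 at the transition state. The ends of the path supply the reference values, Si6-C9 at 1.85 Å at the reactant end of the path and Si6-C7 at 1.86 Å at the product end of the path. By bond order is meant the Wiberg bond order in the IAO basis, by charge the IAO charge, at B3LYP-D3(BJ)/def2-SVP. At the saddle point, the two silicon-carbon bonds show an Si6-C7 bond order of 0.36 at the transition state and an Si6-C9 bond order of 0.36. Within the chain, the same structure has a C9-C1 bond order of 1.28 and a C1-C7 bond order of 1.28. In terms of progress, Si6-C7 has made 42% of its change in bond order, and Si6-C9 has made 59% of its change in bond order. On average the two forming and breaking bonds stand at 50% of their change in bond order. The calculation also assigns a synchronicity of 0.83 at the transition state. The transition state is central, and the path runs in one stage.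

Now the charges. The silicon atom carries 1.77 e on Si6 at the reactant end of the path and 1.76 e on Si6 at the transition state. The departing end has -0.58 e on C9 at the reactant end of the path and -0.48 e on C9 at the transition state. The receiving end has -0.13 e on C7 at the reactant end of the path and -0.29 e on C7 at the transition state.

What remains is the cost of the step and the place where it ends. Read every energy as free energy (low modes after Grimme, 1 M) at ωB97M-V/def2-TZVP on geometries from B3LYP-D3(BJ)/def2-SVP in the gas phase unless the sentence names something else, and every barrier as measured from the minimum at the reactant end of the path. The climb to the saddle point comes to a 46.8 kcal/mol barrier above the minimum at the reactant end of the path, in free energy (low modes after Grimme, 1 M) at ωB97M-V/def2-TZVP//B3LYP-D3(BJ)/def2-SVP in the gas phase. The step ends with a reaction energy of 3.6 kcal/mol between the minima at the two ends of the path, in free energy (low modes after Grimme, 1 M) at ωB97M-V/def2-TZVP//B3LYP-D3(BJ)/def2-SVP in the gas phase.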